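`N[C:5](=O)[NH:1]/[C:9](N)=[N:7]/O`

Bonds to track: C5-N7 forms and N1-C5 breaks. That, with a double-bond shift, is the whole event as drawn, a carbamoyl group that leaves one nitrogen and lands on another. Full labelled equation for later: `N[C:5](=O)[NH:1]/[C:9](N)=[N:7]/O>>[H]/[N:1]=[C:9](\N)[N:7](O)[C:5](N)=O`.

Reading the reactant `N[C:5](=O)[NH:1]/[C:9](N)=[N:7]/O`: C5 is the carbonyl carbon, carrying its own amino group and bonded to N1. N1 bears a hydrogen and is attached to C9. C9 carries an amino group and is double-bonded to N7, and N7 holds the hydroxyl group. In the product `[H]/[N:1]=[C:9](\N)[N:7](O)[C:5](N)=O` the carbonyl carbon C5 sits on N7, next to the hydroxyl group, and N1 keeps its hydrogen. The drawn double bond has moved too: N1-C9 rises to a double bond, and C9-N7 drops to a single bond. No hydrogen changes place; only the carbamoyl group moves.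

Shape of the saddle point: the reacting atoms N1, C5, N7 and C9 form a ring of four atoms there. C9 is the hinge that links the nitrogen being left and the nitrogen being reached.

Bookkeeping note to self: the saddle point and the minima on both sides were optimised at B3LYP-D3(BJ)/def2-SVP, and every other level is a single point on those geometries.

Questions I want answered. How high is the climb for this shift? How much does that number move when the functional or the basis set is swapped? And where does the product end lie relative to the reactant end?

Convention for what comes next: unless something else is named, an energy here is an electronic energy at B3LYP-D3(BJ)/def2-SVP in the gas phase, and a barrier is counted from the minimum at the reactant end of the path.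

For the geometry's own level the calculation gives a barrier of 48.9 kcal/mol in electronic energy above the minimum at the reactant end of the path at B3LYP-D3(BJ)/def2-SVP in the gas phase. The reaction energy comes out as a reaction energy of 2.2 kcal/mol in electronic energy between the minima at the two ends of the path at B3LYP-D3(BJ)/def2-SVP in the gas phase.

Now the same functional with the dispersion term left off, same basis set. The calculation gives a barrier of 49.4 kcal/mol in electronic energy above the minimum at the reactant end of the path at B3LYP/def2-SVP//B3LYP-D3(BJ)/def2-SVP in the gas phase. As for the shift, going from B3LYP-D3(BJ)/def2-SVP to B3LYP/def2-SVP//B3LYP-D3(BJ)/def2-SVP, in electronic energy in the gas phase, moves the barrier, counted from the minimum at the reactant end of the path, by 0.5 kcal/mol, which counts as about the same. For the two ends it gives a reaction energy of 3.0 kcal/mol in electronic energy between the minima at the two ends of the path at B3LYP/def2-SVP//B3LYP-D3(BJ)/def2-SVP in the gas phase.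

Next functional, and with it the next basis set. Here the calculation gives a barrier of 49.3 kcal/mol in electronic energy above the minimum at the reactant end of the path at M06-2X/def2-TZVP//B3LYP-D3(BJ)/def2-SVP in the gas phase. Against the starting level, going from B3LYP-D3(BJ)/def2-SVP to M06-2X/def2-TZVP//B3LYP-D3(BJ)/def2-SVP, in electronic energy in the gas phase, moves the barrier, counted from the minimum at the reactant end of the path, by 0.4 kcal/mol, which counts as about the same. The ends of the path are separated by a reaction energy of 3.9 kcal/mol in electronic energy between the minima at the two ends of the path at M06-2X/def2-TZVP//B3LYP-D3(BJ)/def2-SVP in the gas phase.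

Third functional, keeping that basis set. The calculation gives a barrier of 47.5 kcal/mol in electronic energy above the minimum at the reactant end of the path at ωB97M-V/def2-TZVP//B3LYP-D3(BJ)/def2-SVP in the gas phase, and for the two ends a reaction energy of 4.0 kcal/mol in electronic energy between the minima at the two ends of the path at ωB97M-V/def2-TZVP//B3LYP-D3(BJ)/def2-SVP in the gas phase. As for the shift, going from B3LYP-D3(BJ)/def2-SVP to ωB97M-V/def2-TZVP//B3LYP-D3(BJ)/def2-SVP, in electronic energy in the gas phase, lowers the barrier, counted from the minimum at the reactant end of the path, by 1.3 kcal/mol.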